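`CCC[C:3](=[O:5])[CH2:7][B:1]1OCCCO1`

Notes to self on a boron shift. C3 is a ketone carbon: it carries O5 as its carbonyl oxygen, a propyl chain and the methylene C7. C7 also carries B1, so the boron stands one atom away from the carbonyl carbon. The boryl group is a six-membered ring of boron, two oxygens and three carbons. The step as drawn: `CCC[C:3](=[O:5])[CH2:7][B:1]1OCCCO1>>CCC[C:3]([O:5][B:1]1OCCCO1)=[CH2:7]`.

The step drawn here, read from left to right, is a 1,3-shift of boron from carbon to oxygen in an alpha-boryl ketone.

Reading across the arrow, B1-O5 forms and B1-C7 breaks. C7-C3 rises to a double bond, and C3-O5 drops to a single bond.

Direction first. The forecaster reasoned that boron would bind oxygen considerably more strongly than a saturated carbon. It argued that swapping the carbonyl double bond for a carbon-carbon double bond would cost some energy. The two ring oxygens should already meet part of the acceptor demand of boron, and that should trim the gain from a third oxygen. The forecaster expected a net release of energy, smaller than a plain bond-strength count would give.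

Then the climb. The forecaster pictured boron bridging C7 and O5 in a cyclic arrangement while the pi system reorganised. The ketone oxygen should help as a good donor to boron. The ring oxygens should weaken the Lewis acidity of boron and add to the cost.

For the numbers, the setting, unless another is named: electronic energy, ωB97M-V/def2-TZVP//B3LYP-D3(BJ)/def2-SVP, the gas phase, with a barrier measured from the reactant at its lowest located minimum. Bare electronic energy comes first: the step has a barrier that comes to 26.6 kcal/mol above the reactant at its lowest located minimum, in electronic energy at ωB97M-V/def2-TZVP//B3LYP-D3(BJ)/def2-SVP in the gas phase. The blind forecast of 20.0 kcal/mol for the barrier in electronic energy above the reactant at its lowest located minimum at ωB97M-V/def2-TZVP//B3LYP-D3(BJ)/def2-SVP in the gas phase came out 6.6 kcal/mol too low.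

Now the other kinds of energy, one at a time. Adding zero-point energy gives a barrier that comes to 25.4 kcal/mol above the reactant at its lowest located minimum, in electronic energy with zero-point energy at ωB97M-V/def2-TZVP//B3LYP-D3(BJ)/def2-SVP in the gas phase. Enthalpy comes with a barrier that comes to 24.9 kcal/mol above the reactant at its lowest located minimum, in enthalpy at ωB97M-V/def2-TZVP//B3LYP-D3(BJ)/def2-SVP in the gas phase. The harmonic treatment of free energy yields a barrier that comes to 27.0 kcal/mol above the reactant at its lowest located minimum, in free energy (harmonic, 1 atm) at ωB97M-V/def2-TZVP//B3LYP-D3(BJ)/def2-SVP in the gas phase.

The low-mode treatment after Grimme places each vibration's entropy between that of a harmonic oscillator and that of a free rotor, the softer the vibration, the closer to the rotor, while zero-point energy and enthalpy stay harmonic. With it, the step shows a barrier that comes to 26.3 kcal/mol above the reactant at its lowest located minimum, in free energy (low modes after Grimme, 1 atm) at ωB97M-V/def2-TZVP//B3LYP-D3(BJ)/def2-SVP in the gas phase.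

Last comes the standard state. The harmonic route there has a barrier that comes to 27.0 kcal/mol above the reactant at its lowest located minimum, in free energy (harmonic, 1 M) at ωB97M-V/def2-TZVP//B3LYP-D3(BJ)/def2-SVP in the gas phase. The low-mode route has a barrier that comes to 26.3 kcal/mol above the reactant at its lowest located minimum, in free energy (low modes after Grimme, 1 M) at ωB97M-V/def2-TZVP//B3LYP-D3(BJ)/def2-SVP in the gas phase.

Now where the step leads. The path ends on a reaction energy that comes to -8.9 kcal/mol between the minima at the two ends of the path, in electronic energy at ωB97M-V/def2-TZVP//B3LYP-D3(BJ)/def2-SVP in the gas phase. Beside it stands a reaction energy that comes to -8.2 kcal/mol between the reactant and the product, each at its lowest located minimum, in electronic energy at ωB97M-V/def2-TZVP//B3LYP-D3(BJ)/def2-SVP in the gas phase. A third value is a reaction energy that comes to -10.3 kcal/mol between the minima at the two ends of the path, in electronic energy at B3LYP-D3(BJ)/def2-SVP in the gas phase. The blind forecast of -14.0 kcal/mol for the reaction energy in electronic energy between the reactant and the product, each at its lowest located minimum at ωB97M-V/def2-TZVP//B3LYP-D3(BJ)/def2-SVP in the gas phase came out 5.8 kcal/mol too low.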